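`C[S@@:1](=[O:6])[C:3]1(c2c(F)c(F)c(F)c(F)c2F)CC[CH2:9]1>>C[S:1][OH:6].Fc1c(F)c(F)c([C:3]2=[CH:9]CC2)c(F)c1F`

`C[S@@:1](=[O:6])[C:3]1(c2ccco2)CC[CH2:9]1>>C[S:1][OH:6].c1coc([C:3]2=[CH:9]CC2)c1`

As drawn, from left to right, either reaction is a sulfoxide syn elimination.

What stays the same in both reactions is the reacting core. Each reactant is a cyclobutane, a saturated ring of four carbons. One ring carbon, C3, is quaternary: it bears the sulfinyl sulfur S1 and one further group besides its two ring neighbours. S1 is a stereocentre carrying a methyl group, the oxygen O6 and C3. C9 is a ring methylene directly bonded to C3, and H9 is one of its two hydrogens. In the pentafluorophenyl member and the 2-furyl member alike, one bond forms and two break: H9-O6 forms, H9-C9 breaks and C3-S1 breaks. C9-C3 rises to a double bond, and S1-O6 drops to a single bond.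

The one change between the members is the group on C3. The pentafluorophenyl member carries a benzene ring with fluorine on all five free positions; the 2-furyl member carries a furan ring, joined through the carbon next to the ring oxygen. This group sits directly on C3, an atom that loses its bond to S1, and next to C9. Each reaction gives methanesulfenic acid, in which S1 bears the methyl group and the hydroxyl group made of O6 and the former H9. The second product is a cyclobutene with its double bond between C3 and C9, and the varied group stays on C3.

The numbers compared are electronic energies in the gas phase; the two barriers have the same kind of zero: the reactant at its lowest located minimum; no structure is optimised anew for either level: the geometries are those of B3LYP-D3(BJ)/def2-SVP; at 1.0 kcal/mol or less a gap counts as too close to call.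

At M06-2X/def2-TZVP the barrier is 36.4 kcal/mol for the pentafluorophenyl member and 38.3 kcal/mol for the 2-furyl member: the two lie 1.9 kcal/mol apart, and the pentafluorophenyl member has the lower barrier.

For the pentafluorophenyl member the barrier at ωB97M-V/def2-TZVP is 38.0 kcal/mol, for the 2-furyl member it is 40.0 kcal/mol; between the two lies a gap of 2.0 kcal/mol, the pentafluorophenyl member being the lower.

With the change of level the pentafluorophenyl member's barrier moves by +1.6 kcal/mol and the 2-furyl member's by +1.7 kcal/mol: the gap (the 2-furyl member's barrier less the pentafluorophenyl member's) goes from +1.9 kcal/mol to +2.0 kcal/mol and so moves by 0.1 kcal/mol.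

Over 71 counted pairs, made of 85 reactions of this class, a single barrier moves by a median of 1.5 kcal/mol, the gap of a pair by a median of 0.2 kcal/mol, signs left aside; eight of ten gaps stay within 0.4 kcal/mol; the order that is called at M06-2X/def2-TZVP, in 45 pairs, stands at ωB97M-V/def2-TZVP in 43, is turned round in none and is too close to call in 2; the class's count takes in this pair too.

For a further pair of this class, carry the gap over from M06-2X/def2-TZVP to ωB97M-V/def2-TZVP unchanged and allow 0.4 kcal/mol, which covers eight cases of ten; the barriers themselves move at least twice as far: 1.5 kcal/mol in the median against 0.2 kcal/mol; these numbers leave aside how near either level comes to the truth.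

Worked on this pair: a move of 0.1 kcal/mol, within the allowance of 0.4 kcal/mol; and the order stands: the lower barrier is the pentafluorophenyl member's at M06-2X/def2-TZVP and at ωB97M-V/def2-TZVP.

How often such an estimate holds was counted on some computed cases of the class; for further cases it may hold less often.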